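Which bonds have to be made and broken, and between which labelled atoms, in the step `N#C[c:9]1[cH:3][cH:6]o[cH:1]1.CC1(C)CC(C)(C)[C:4]1=[S:5]>>CC1(C)CC(C)(C)[C:4]12[C@H:1]1O[C@H:6]([CH:3]=[C:9]1C#N)[S:5]2`? The step drawn here, read from left to right, is a hetero-Diels-Alder reaction of a diene with a thiocarbonyl compound. Two bonds have to be made, C1-C4 and C6-S5, and no pair of atoms bonded on the left stands apart on the right. C4-S5 drops to a single bond. In the five-membered ring, C1-C9 and C3-C6 each drop to a single bond, and C9-C3 rises to a double bond.

The left side holds two molecules. The diene is a furan ring with a cyano group on C9. C1 and C6 are the two ring carbons bonded to the ring oxygen, and each bears one hydrogen; C1 is bonded to C9, and C6 to C3. The partner is a four-membered carbon ring in which C4 carries S5 as a thiocarbonyl group. The two ring carbons bonded to C4 each bear two methyl groups, and a methylene group closes the ring opposite C4. C4 carries no hydrogen, and S5 has no neighbour other than C4.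

The right side is one molecule with a bicyclic core. C1 and C6 are its bridgeheads, each with one hydrogen and each drawn as a stereocentre, and three bridges join them: the ring oxygen, the link through C4 and S5, and the link through C9 and C3. C4 belongs to the new six-membered ring of C1, C4, S5, C6, C3 and C9 and also to the four-membered ring, which makes it a spiro centre.

By reaction energy is meant the difference between the separate, relaxed molecules of the two sides; electronic energies in the gas phase are used throughout; the geometries come from B3LYP-D3(BJ)/def2-SVP and stay the same at both levels. This step's reaction energy reads 8.7 kcal/mol at B3LYP/def2-SVP and -4.6 kcal/mol at B3LYP-D3(BJ)/def2-SVP, a shift of -13.3 kcal/mol; the reaction energy's sign turns between the two levels. For this class (160 counted steps), the median shift is -11.5 kcal/mol and eight of ten fall between -14.2 kcal/mol and -7.9 kcal/mol; this step is among those counted and lies inside that span. On a further step of the class, the reaction energy at B3LYP-D3(BJ)/def2-SVP is estimated as the one at B3LYP/def2-SVP less 11.5 kcal/mol, with a margin of 3.6 kcal/mol, as far as that span reaches from the median; such a margin covers the move from one level to the other and says nothing of the error left at the second. This step by the rule: 8.7 kcal/mol less 11.5 kcal/mol comes to -2.8 kcal/mol; the value computed at B3LYP-D3(BJ)/def2-SVP is -4.6 kcal/mol, a gap of 1.8 kcal/mol, inside the margin; the rule aside, 13.3 kcal/mol separates the value at B3LYP/def2-SVP from the value at B3LYP-D3(BJ)/def2-SVP.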